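What happens at the reacting atoms of this adduct, and what can I carry over to a further step like it?

Read the groups around the reacting atoms off the drawing, `C[C@@H](c1ccc(Br)cc1)[CH:5]=[O+:1][BH-:6](C)C>>C[C@@H](c1ccc(Br)cc1)[CH2:5][O:1][B:6](C)C`. B6 carries two methyl groups, H6 and O1. C5 carries one hydrogen of its own, a double bond to O1 and a neighbouring stereocentre, which bears a methyl group and a phenyl ring with bromine para to that centre. The step drawn here, read from left to right, is a hydride shift from boron to carbon in the Lewis adduct of a borane and a carbonyl compound.

Now take the atoms one at a time. In the reactant `C[BH-:6](C)[O+:1]=[CH:5][C@@H](C)c1ccc(Br)cc1`, O1 has a formal positive charge and B6 a formal negative charge. H6 passes from B6 to C5: the H6-C5 bond forms and the B6-H6 bond breaks. The C5-O1 bond drops to a single bond. In the product `C[B:6](C)[O:1][CH2:5][C@@H](C)c1ccc(Br)cc1`, both formal charges are gone. B6 there has three bonds, to two methyl carbons and to O1, and O1 has two single bonds, to B6 and C5. C5 now carries two hydrogens, the former H6 and its original one, beside O1 and the stereocentre.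

The structures are the gas-phase ones throughout, and a solvent model is laid on them in single-point calculations; barriers are heights above the reactant at its lowest located minimum; every barrier here is an electronic energy at B3LYP-D3(BJ)/def2-SVP. The barrier of this step is 12.3 kcal/mol in the gas phase, 13.9 kcal/mol in a conductor-like polarizable continuum model of toluene: a change of +1.6 kcal/mol. Looking at all 257 counted steps of this class, the shifts centre on a median of +1.5 kcal/mol, with eight of ten inside +1.1 kcal/mol to +1.9 kcal/mol; this step, itself counted, lies within that span. With a further step of the class in view, add 1.5 kcal/mol to its barrier in the gas phase to estimate the one in the conductor-like model of toluene, the margin being 0.4 kcal/mol, the farthest that the span runs from its median; such a margin leaves the continuum model's own error aside. With this step's own numbers the rule reads 12.3 kcal/mol plus 1.5 kcal/mol, or 13.8 kcal/mol, beside 13.9 kcal/mol computed in the conductor-like model of toluene, so that 0.1 kcal/mol lies between the two, inside the margin; the barrier in the gas phase, left as it is, lies 1.6 kcal/mol from the value computed in the conductor-like model of toluene.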